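`FC(F)(F)/[C:8](=[CH:2]/[C:9](c1ccc(Br)cc1)=[O:1])[O:3][SiH3:4]`

Notes for later, from the drawing outward. C8 carries the trifluoromethyl group and O3, and O3 carries the silyl group through Si4. C9 carries the bromophenyl ring and is double-bonded to O1. C2 sits between them: it bears one hydrogen, is bonded to both C8 and C9, and on the left side its double bond goes to C8. On the left, then, the silyl oxygen is on the carbon with the trifluoromethyl group and the free carbonyl is on the carbon with the aryl ring; on the right those two roles have swapped. The whole step as drawn: `FC(F)(F)/[C:8](=[CH:2]/[C:9](c1ccc(Br)cc1)=[O:1])[O:3][SiH3:4]>>FC(F)(F)[C:8](/[CH:2]=[C:9](/c1ccc(Br)cc1)[O:1][SiH3:4])=[O:3]`.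

The step drawn here, read from left to right, is a 1,5-shift of a silyl group between the two oxygens of a silyl enol ether of a 1,3-dicarbonyl compound.

Now the bookkeeping, side by side. O1-Si4 forms and O3-Si4 breaks; these are the two bonds drawn as made and lost at silicon. At the oxygens, C8-O3 rises to a double bond and O1-C9 drops to a single bond. In the chain between the oxygens, C9-C2 rises to a double bond and C2-C8 drops to a single bond. O3 and O1 are linked through C8, C2 and C9, so silicon and the two oxygens are the atoms to watch, and the trifluoromethyl group and the aryl ring stay on their carbons on both sides.

Some housekeeping for the numbers. Energies are given in electronic energy at B3LYP-D3(BJ)/def2-SVP in the gas phase, unless something else is named, and a barrier is counted from the minimum at the reactant end of the path. By bond order is meant the Wiberg bond order in the IAO basis, by charge the IAO charge. The path has a single stage.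

Look at Si4 and its two oxygens, O1 and O3: at 2% of the stretch of the path in which the bonds change the electronic energy at B3LYP-D3(BJ)/def2-SVP in the gas phase is 0.5 kcal/mol above the minimum at the reactant end of the path, with O1-Si4 at 2.37 Å (bond order 0.15), O3-Si4 at 1.74 Å (0.67). Back to Si4, O1 and O3: at 50% of that stretch the energy is 6.0 kcal/mol, with O1-Si4 at 1.93 Å (bond order 0.44), O3-Si4 at 1.89 Å (0.49). At 50% of that stretch the path is not yet at its end: the energy there lies 5.2 kcal/mol above the minimum at the product end of the path. The step has a reaction energy of 0.8 kcal/mol in electronic energy between the minima at the two ends of the path at B3LYP-D3(BJ)/def2-SVP in the gas phase.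

How high does the path go at its top? The climb comes out as a barrier of 6.2 kcal/mol in electronic energy above the minimum at the reactant end of the path at B3LYP-D3(BJ)/def2-SVP in the gas phase. Beside it stands a barrier of 6.6 kcal/mol in electronic energy above the minimum at the reactant end of the path at ωB97M-V/def2-TZVP//B3LYP-D3(BJ)/def2-SVP in the gas phase.

Where does the transition state lie? The transition state lies at 53% of the stretch of the path in which the bonds change.

How far have the two bonds at Si4 changed at the transition state? The two forming and breaking bonds have made 50% of their change in bond order at the transition state, on average: by that measure (under 40% early, over 60% late) it is central; where it lies on the way, in per cent of the stretch, is another measure.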